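`N#C[S@:9]([S:7][CH3:3])=[O:2]`

Notes to self: the ring of reacting atoms at the saddle point has five members, H3, C3, S7, S9 and O2. The step as drawn: `N#C[S@:9]([S:7][CH3:3])=[O:2]>>[CH2:3]=[S:7].N#C[S:9][OH:2]`. The step drawn here, read from left to right, is a syn elimination of a thiosulfinate over five centres, giving a thiocarbonyl compound and a sulfenic acid. The reactant `[CH3:3][S:7][S@:9](=[O:2])C#N` is one molecule: a methyl group, C3 with H3 among its three hydrogens, sits on S7, and S7 is bonded to S9. S9 is a stereocentre as drawn, carrying O2 by a double bond and also a cyano group. H3-C3 breaks, H3-O2 forms and S7-S9 breaks. C3-S7 rises to a double bond and S9-O2 drops to a single bond. Two molecules come out: in `[CH2:3]=[S:7]`, C3 now bears two hydrogens, and in `N#C[S:9][OH:2]`, O2 now bears the former H3.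

In this class one molecule passes through the saddle point; its barriers here are measured from the reactant at its lowest located minimum, at B3LYP-D3(BJ)/def2-SVP, gas phase, on that level's own geometries and harmonic frequencies. At absolute zero the vibrations still hold energy, the zero-point energy; its change up to the saddle point corrects the electronic barrier. With zero-point energy the barrier of this step reads 12.6 kcal/mol, in electronic energy 15.8 kcal/mol: they differ by the correction, -3.2 kcal/mol. Over 32 counted steps of the class: a median correction of -3.6 kcal/mol, -3.7 kcal/mol to -3.3 kcal/mol for four in five; this step's correction lies over that range. To estimate a further step of this class, take 3.6 kcal/mol off its electronic barrier and expect to be within 0.3 kcal/mol, as for at least four in five counted steps. The rule's answer for this step is 12.2 kcal/mol, the calculated barrier 12.6 kcal/mol; they part by 0.4 kcal/mol: outside the margin. Oxidised sulfur needs a larger basis than def2-SVP. B3LYP-D3(BJ)/def2-SVP puts this step's electronic barrier too low: on the same geometries ωB97M-V/def2-TZVP gives 28.7 kcal/mol.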